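Here is the step, `C/[N:9]=[CH:1]/[CH:6]=[C:4](/C1CCC1)[O:2][C:8](C)=O>>C[N:9](/[CH:1]=[CH:6]\[C:4](C1CCC1)=[O:2])[C:8](C)=O`: N9-C8 has to be made and O2-C8 has to be broken, but what does each side look like, and what changes along the chain between those atoms?

The step drawn here, read from left to right, is a 1,5-shift of an acyl group from oxygen to nitrogen.

The reactant is an open chain that holds an imine and an enol ester. N9 carries a methyl group and is double-bonded to C1. C1 bears one hydrogen and is joined by a single bond to C6, which also bears one hydrogen and is double-bonded to C4. C4 carries the cyclobutyl group and O2, and O2 carries the acetyl group through its carbonyl carbon, C8. Besides O2, C8 has a methyl group and a carbonyl oxygen of its own.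

The product is also an open chain, with an amide at one end and a cyclobutyl ketone at the other. Its N9 is bonded to three carbons: the methyl carbon, C1 and C8. Its O2 is bonded to C4 alone, as the ketone oxygen.

C8 passes from O2 to N9. Along the chain, N9-C1 drops to a single bond, C1-C6 rises to a double bond, C6-C4 drops to a single bond, and C4-O2 rises to a double bond.

Electronic energies in the gas phase are used throughout; a reaction energy is the difference between the reactant and the product, each at its lowest located minimum; the geometries come from B3LYP-D3(BJ)/def2-SVP and stay the same at both levels. For this step the calculation gives a reaction energy of -11.8 kcal/mol at B3LYP-D3(BJ)/def2-SVP and of -11.0 kcal/mol at B3LYP-D3(BJ)/def2-TZVP; the shift is +0.8 kcal/mol. Within the class, over 156 counted steps, the median shift is +1.5 kcal/mol and eight of ten fall between +0.6 kcal/mol and +2.4 kcal/mol; among those counted, this step lies inside that span. For a further step in this class, the reaction energy at B3LYP-D3(BJ)/def2-TZVP is estimated as the one at B3LYP-D3(BJ)/def2-SVP plus 1.5 kcal/mol, usually to within 0.9 kcal/mol, that span's farthest reach from its median; it is the shift's spread that the margin measures: how near either level comes to the true value is another matter. For this step the rule yields -11.8 kcal/mol plus 1.5 kcal/mol, that is -10.3 kcal/mol; the calculation at B3LYP-D3(BJ)/def2-TZVP has -11.0 kcal/mol; 0.7 kcal/mol apart, inside the margin.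

How often such an estimate holds was counted on some computed cases of the class; for further cases it may hold less often.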